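I begin with the bonds, and I read them off the step as drawn: `Clc1ccc([N:9]=[N+:4]=[N-:6])cc1.Fc1cc(F)cc([C:2]#[N:8])c1>>Fc1cc(F)cc(-[c:2]2[n:9](-c3ccc(Cl)cc3)[n:4][n:6][n:8]2)c1`. N9-C2 forms. N6-N8 forms. That makes two new bonds. Nothing comes apart as a connection, since every pair of atoms bonded on the left stays bonded on the right. I place the atoms. N9 is the azide nitrogen that carries the chlorine-bearing ring. N4 is the middle nitrogen. N6 is the terminal nitrogen. C2 is the cyano carbon, and it carries the ring with two fluorines. N8 is the cyano nitrogen. I walk the new ring: C2, N9, N4, N6, N8, and back to C2. The product holds a five-membered ring of one carbon and four nitrogens. The plus and minus charges drawn on the azide are gone from the product.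

The step drawn here, read from left to right, is a 1,3-dipolar cycloaddition of an organic azide to a cyano group.

Now my questions. How high is the saddle point on the way to that ring? How far does the number move with the method? Does a surrounding medium move it? Where does the path end?

One saddle point can carry several heights, so I pin down what I mean before I quote one. I fix the setting, unless another is named: electronic energy, ωB97M-V/def2-TZVP//B3LYP-D3(BJ)/def2-SVP, the gas phase, with a barrier measured from the separated molecules. For this saddle point the calculation gives a 25.5 kcal/mol barrier above the separated molecules, in electronic energy at ωB97M-V/def2-TZVP//B3LYP-D3(BJ)/def2-SVP in the gas phase.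

I commit to that as my working number and test it. I keep the structures and swap the method. One set of structures, the saddle point and the minima on both sides as optimised at B3LYP-D3(BJ)/def2-SVP, gives a barrier in electronic energy above the separated molecules in the gas phase of 21.1 kcal/mol at B3LYP-D3(BJ)/def2-SVP, 24.9 kcal/mol at B3LYP-D3(BJ)/def2-TZVP, 23.2 kcal/mol at PBE0-D3(BJ)/def2-TZVP, 28.0 kcal/mol at ωB97X-D/def2-TZVP and 25.5 kcal/mol at ωB97M-V/def2-TZVP.

Now I go through the shifts one at a time. I keep the functional of the geometries and change only the basis set: with B3LYP-D3(BJ)/def2-SVP as the reference, B3LYP-D3(BJ)/def2-TZVP//B3LYP-D3(BJ)/def2-SVP gives a barrier, counted from the separated molecules, that is 3.8 kcal/mol higher, in electronic energy in the gas phase. I change the functional as well: with B3LYP-D3(BJ)/def2-SVP as the reference, PBE0-D3(BJ)/def2-TZVP//B3LYP-D3(BJ)/def2-SVP gives a barrier, counted from the separated molecules, that is 2.1 kcal/mol higher, in electronic energy in the gas phase. I try one further functional: with B3LYP-D3(BJ)/def2-SVP as the reference, ωB97X-D/def2-TZVP//B3LYP-D3(BJ)/def2-SVP gives a barrier, counted from the separated molecules, that is 6.9 kcal/mol higher, in electronic energy in the gas phase.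

Last comes the medium, and I take the four continuum runs in turn. I start with one solvent: going from the gas phase to a conductor-like polarizable continuum model of acetonitrile at B3LYP-D3(BJ)/def2-SVP, in electronic energy, raises the barrier, counted from the separated molecules, by 1.3 kcal/mol. I keep that solvent and change its model: going from the gas phase to the SMD (solvation model based on density) continuum model of acetonitrile at B3LYP-D3(BJ)/def2-SVP, in electronic energy, moves the barrier, counted from the separated molecules, by 0.3 kcal/mol: the two values count as about the same. I move to the other solvent: going from the gas phase to a conductor-like polarizable continuum model of toluene at B3LYP-D3(BJ)/def2-SVP, in electronic energy, moves the barrier, counted from the separated molecules, by 0.8 kcal/mol: the two values count as about the same. I finish with its second model: going from the gas phase to the SMD (solvation model based on density) continuum model of toluene at B3LYP-D3(BJ)/def2-SVP, in electronic energy, moves the barrier, counted from the separated molecules, by 0.0 kcal/mol: the two values count as about the same.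

That leaves the end of the path, with the ring closed.

The step shows a reaction energy that comes to -18.6 kcal/mol between the minima at the two ends of the path, in electronic energy at B3LYP-D3(BJ)/def2-SVP in the gas phase.

The path closes with a reaction energy that comes to -22.9 kcal/mol between the minima at the two ends of the path, in electronic energy at ωB97M-V/def2-TZVP//B3LYP-D3(BJ)/def2-SVP in the gas phase.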